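The question is how high the barrier of the step `O=[N+]([O-])c1ccc([C:6]#[N+:7][O-:8])cc1.C[C:2]#[C:5]Br>>C[c:2]1[o:8][n:7][c:6](-c2ccc([N+](=O)[O-])cc2)[c:5]1Br` stands and what its transition state looks like.

The forecaster could see the structures, the bonds that change, the level and the medium; it could see no number of the calculation. As drawn, from left to right, this step is a 1,3-dipolar cycloaddition of a nitrile oxide to an alkyne. Partner A is `O=[N+]([O-])c1ccc([C:6]#[N+:7][O-:8])cc1`, which bears C6, N7 and O8, and partner B is `C[C:2]#[C:5]Br`, which bears C2 and C5. In partner A, C6 is joined to N7 by a triple bond, N7 carries O8, and C6 sits on an aryl ring that bears a nitro group. Partner B has a triple bond between C5 and C2, with the bromine on C5 and a methyl group on C2. As drawn, two new bonds form, C6-C5 and O8-C2, and they close a five-membered ring of C2, O8, N7, C6 and C5.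

The forecaster reasoned that the barrier would come from bending the two linear partners toward each other. It reasoned that pi bonding would also be lost before the new sigma bonds had developed. The forecaster expected the second substituent on the alkyne and the aryl ring to add some cost, and it expected the bromine to stabilize the alkyne a little. The forecaster concluded that the barrier should sit somewhat above that of a simple unsubstituted case.

For the forming bonds, the forecaster thought that the bromine on C5 would withdraw electrons while the methyl group on C2 would donate them. It reasoned that the polarized alkyne would offer its richer carbon C5 to C6 and its more positive carbon C2 to O8. The forecaster expected C6 and C5 to interact most strongly, and it expected C6-C5 to be the shorter forming bond at the transition state. It reasoned that O8 would be held back by its lone pairs. The forecaster judged the step strongly exothermic, and it expected a reactant-like transition state with both forming bonds still long. It concluded that the transition state would be early.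

Turning to the saddle point, the calculation finds a single imaginary frequency of 429i cm-1, and along the path the bonds change in one stage. At the transition state the reacting atoms form a ring of five atoms.

The carbon-carbon contact comes up here. The optimised structure has C6-C5 at 2.29 Å at the transition state. The forecast of 2.20 Å for C6-C5 proved 0.09 Å too short, which counts as a hit.

On the oxygen side, the same structure has O8-C2 at 2.32 Å. The forecast of 2.42 Å for O8-C2 proved 0.10 Å too long, which counts as a hit.

The path ends with C6-C5 at 1.44 Å at the product end of the path and O8-C2 at 1.34 Å. The motion at the saddle point divides as follows: C6-C5 makes up 69% of the stretching of the two forming bonds in the imaginary mode, and O8-C2 makes up 31% of the stretching of the two forming bonds in the imaginary mode.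

How far have the bonds come? The charges are IAO charges and the bond orders are of Wiberg's kind, in the IAO basis, at B3LYP-D3(BJ)/def2-SVP. The forming bonds show a C6-C5 bond order of 0.24 at the transition state and an O8-C2 bond order of 0.19. Within the partners, the structure shows an N7-O8 bond order of 1.43, a C6-N7 bond order of 2.10 and a C5-C2 bond order of 2.51. C6-C5 has made 20% of its change in bond order, and O8-C2 has made 17% of its change in bond order. The two forming bonds have made 18% of their change in bond order on average. The blind forecast that the transition state would be early holds: the transition state is early.

The orbitals of the separate partners are the next item. Across the pair, the gap from the HOMO of partner B to the LUMO of partner A at B3LYP-D3(BJ)/def2-SVP, 3.8 eV, is smaller than the gap from the HOMO of partner A to the LUMO of partner B at B3LYP-D3(BJ)/def2-SVP, 7.5 eV.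

Energies remain. Unless the sentence names something else, read every energy as electronic energy at ωB97M-V/def2-TZVP on geometries from B3LYP-D3(BJ)/def2-SVP in the gas phase and every barrier as measured from the separated molecules. For the whole step, the calculation gives a reaction energy of -88.6 kcal/mol between the separate, relaxed molecules of the two sides, in electronic energy at ωB97M-V/def2-TZVP//B3LYP-D3(BJ)/def2-SVP in the gas phase.

The barrier is the final question. Keeping the structures of the saddle point and of the minima on both sides as B3LYP-D3(BJ)/def2-SVP gave them, the barrier in electronic energy above the separated molecules in the gas phase is 11.7 kcal/mol at B3LYP-D3(BJ)/def2-SVP, 13.9 kcal/mol at B3LYP-D3(BJ)/def2-TZVP, 12.7 kcal/mol at PBE0-D3(BJ)/def2-SVP, 14.5 kcal/mol at PBE0-D3(BJ)/def2-TZVP and 15.5 kcal/mol at ωB97M-V/def2-TZVP. The blind forecast of 14.0 kcal/mol for the barrier in electronic energy above the separated molecules at ωB97M-V/def2-TZVP//B3LYP-D3(BJ)/def2-SVP in the gas phase proved 1.5 kcal/mol too low, which counts as a hit.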